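Start with the groups at the reacting atoms in this reaction: `COC(=O)O[C:8]1=[C:9](OC)[CH2:7][C:6](=O)[O:3][CH2:5]1>>COC(=O)O[C:8]([C:9](OC)=[CH2:7])=[CH2:5].O=[C:6]=[O:3]`. As drawn, from left to right, this step is a retro-hetero-Diels-Alder loss of carbon dioxide from a 3,6-dihydro-2-pyranone to a diene.

What do you have on the left? A six-membered ring of five carbons and one oxygen. Going round it, you meet C8, C9, C7, C6, O3 and C5, and then C8 again. C9-C8 is the double bond of the ring. C8 bears a methyl carbonate group through one of its oxygens, and C9 bears a methoxy group. C7 is a methylene between C9 and C6, with nothing on it beyond its two hydrogens. C6 is the carbonyl carbon of a cyclic ester: it bears a doubly bonded oxygen outside the ring, and O3 is the ring oxygen of that ester. C5 is a second methylene, between O3 and C8.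

Which bonds change? Two bonds break, both of them in the ring: C7-C6 and C5-O3. No bond to the methoxy group or to the carbonate group changes. And where does C6 end up? With both ring bonds gone, C6 bears two oxygens and nothing else. O3-C6 rises to a double bond, and this piece of the ring leaves as the carbon dioxide `O=C=O`.

What remains of the ring? A chain of four carbons: C7, C9, C8 and C5. Along it, C7-C9 rises to a double bond, C9-C8 drops to a single bond, and C8-C5 rises to a double bond. The diene `[CH2:7]=[C:9](OC)[C:8](=[CH2:5])OC(=O)OC` has methylene ends at C7 and C5, with the methoxy group on C9 and the carbonate group on C8.

Both barriers count from the reactant at its lowest located minimum, at B3LYP-D3(BJ)/def2-SVP in the gas phase, with geometries and harmonic frequencies of that level; in this class one molecule passes through the saddle point. Zero-point energy is what a molecule's vibrations keep at absolute zero; a barrier takes in its change from starting point to saddle point. This reaction's barrier: 32.4 kcal/mol in electronic energy, 30.2 kcal/mol with zero-point energy; the correction is -2.2 kcal/mol. 491 reactions of the class are counted: their median correction is -2.5 kcal/mol, and four of five run from -2.8 kcal/mol to -2.1 kcal/mol. For a further reaction of the class: its electronic barrier less 2.5 kcal/mol, margin 0.4 kcal/mol: enough in at least four of five counted reactions. For this reaction the median correction gives 29.9 kcal/mol, the computed barrier 30.2 kcal/mol: a gap of 0.3 kcal/mol, inside the margin.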